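`C[C:8]1=[C:3](c2cc(F)cc(F)c2)[CH2:7][CH:10]=[CH:4][CH2:1]1`

With H7-H1 to be made and H7-C7 and C1-H1 to be broken, what are the two sides of `C[C:8]1=[C:3](c2cc(F)cc(F)c2)[CH2:7][CH:10]=[CH:4][CH2:1]1>>C[c:8]1[c:3](-c2cc(F)cc(F)c2)[cH:7][cH:10][cH:4][cH:1]1.[H][H]`, and what sits at the reacting atoms?

The step drawn here, read from left to right, is a loss of dihydrogen from a cyclohexa-1,4-diene to an arene.

The reactant is a ring of six carbon atoms with two double bonds and two methylene groups. The ring runs C8, C3, C7, C10, C4, C1 and back to C8, and its double bonds are C3-C8 and C4-C10. The methylene carbons are C7 and C1, which stand opposite each other in the ring. C7 carries H7 and one further hydrogen atom, and C1 carries H1 and one further hydrogen atom. C7 is bonded to C3, which bears a phenyl ring with fluorine atoms at its two meta positions. C1 is bonded to C8, which bears a methyl group. C4 and C10 each carry one hydrogen atom.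

The product side holds two molecules. One is dihydrogen, made up of H7 and H1. The other is a benzene ring built from the same six ring carbons, with the methyl group on C8 and the difluorophenyl ring on the neighbouring C3. This ring has four hydrogen atoms, one each on C7, C10, C4 and C1. C7-C3, C7-C10, C8-C1 and C1-C4 are single bonds in the diene and gain double-bond character in the arene. C3-C8 and C4-C10 stop being localised double bonds and are drawn as ring bonds of the arene.

The geometries come from B3LYP-D3(BJ)/def2-SVP and stay the same at both levels; each reaction energy is taken between the separate, relaxed molecules of the two sides; the energies are electronic, in the gas phase.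

From B3LYP-D3(BJ)/def2-SVP to ωB97M-V/def2-TZVP this step's reaction energy goes from -1.0 kcal/mol to 1.8 kcal/mol: the reaction energy shifts by +2.8 kcal/mol; so the reaction energy changes sign with the level.

In this class, with 117 steps counted, shifts run from +2.3 kcal/mol to +3.5 kcal/mol in eight cases of ten, with a median of +2.7 kcal/mol; this step, one of those counted, lies inside that span.

With a further step of this class in hand, the class's rule gives its reaction energy at ωB97M-V/def2-TZVP as the one at B3LYP-D3(BJ)/def2-SVP plus 2.7 kcal/mol, allowing 0.8 kcal/mol (how far the span above reaches from its median); the margin is on the shift between the two levels alone, not on how accurate either level is.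

This step by the rule: -1.0 kcal/mol plus 2.7 kcal/mol comes to 1.7 kcal/mol; the calculation at ωB97M-V/def2-TZVP has 1.8 kcal/mol, a gap of 0.1 kcal/mol, inside the margin.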